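Groups on the reacting atoms, before anything else. The diene `C[C:6]([CH:8]=[CH2:7])=[CH2:9]` carries its methyl group on the inner carbon C6. C6 is bonded to the methylene end C9, and its neighbour C8 is bonded to the other methylene end, C7. The imine `CC/[CH:2]=[N:4]/C` has an ethyl group on C2 and a methyl group on N4. The C2-N4 double bond is the part of the imine that reacts.

The fork is about which end goes where. The para connection, `C[C:6]([CH:8]=[CH2:7])=[CH2:9].CC/[CH:2]=[N:4]/C>>CC[C@@H:2]1[CH2:7][CH:8]=[C:6](C)[CH2:9][N:4]1C`, forms C7-C2 and C9-N4. The meta connection, `C[C:6]([CH:8]=[CH2:7])=[CH2:9].CC/[CH:2]=[N:4]/C>>CC[C@@H:2]1[CH2:9][C:6](C)=[CH:8][CH2:7][N:4]1C`, forms C9-C2 and C7-N4. Either way two bonds form and the product is a six-membered ring. C6-C8 rises to a double bond, while C7-C8, C6-C9 and C2-N4 each drop to a single bond. Each connection also comes under two names, exo and endo, according to the ethyl group. That makes four paths from the same diene and imine: exo para, endo para, exo meta, endo meta. At each transition state the reacting atoms form a ring of six atoms.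

From the structures alone, the forecaster reasoned that C9 would be the more nucleophilic end of the diene. It reasoned that C2 would be the more electrophilic end of the imine, and it expected that joining these two would give the meta connection an edge. The para connection was thought to carry a mismatch. The forecaster judged that saturated alkyl groups would offer the endo paths nothing and that exo should lie slightly lower for each connection. The forecaster expected that the barriers would rise from exo meta through endo meta and exo para to endo para.

What follows is electronic energy at ωB97M-V/def2-TZVP on geometries from B3LYP-D3(BJ)/def2-SVP in the gas phase, with each barrier counted from the separated molecules, wherever nothing else is named.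

The blind forecast that the barriers would rise in the order the exo meta path, the endo meta path, the exo para path and the endo para path does not hold: in rising order of the barrier in electronic energy above the separated molecules at ωB97M-V/def2-TZVP//B3LYP-D3(BJ)/def2-SVP in the gas phase: the exo meta path, 25.5 kcal/mol, and the exo para path, 26.4 kcal/mol, about the same; the endo meta path, 27.5 kcal/mol; the endo para path, 29.2 kcal/mol.

Now the transition states, one path at a time. The bond orders are of Wiberg's kind, in the IAO basis, at B3LYP-D3(BJ)/def2-SVP.

Para pair to begin with. C7-C2 has covered 34% of the way to its product bond order at the transition state of the exo para path, and C9-N4 has covered 46% of the way to its product bond order. The transition state of the exo para path is early.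

The endo partner makes the same two new bonds. C7-C2 has covered 38% of the way to its product bond order at the transition state of the endo para path, and C9-N4 has covered 41% of the way to its product bond order. At the transition state of the endo para path, C9-N4 and C7-C2 are about equally far along, and the transition state of the endo para path is early.

The meta pair swaps the partners: C9-C2 and C7-N4 are the new bonds here. C9-C2 has covered 32% of the way to its product bond order at the transition state of the exo meta path, and C7-N4 has covered 46% of the way to its product bond order. The transition state of the exo meta path is early.

Next comes the endo meta path, with those same two new bonds. C9-C2 has covered 38% of the way to its product bond order at the transition state of the endo meta path, and C7-N4 has covered 42% of the way to its product bond order. C7-N4 and C9-C2 are about equally far along at the transition state of the endo meta path, and the transition state of the endo meta path is central.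

Back to the two exo paths, the pair to compare. The barrier in electronic energy above the separated molecules at ωB97M-V/def2-TZVP//B3LYP-D3(BJ)/def2-SVP in the gas phase of the exo para path and that of the exo meta path lie 0.9 kcal/mol apart, which counts as about the same. The exo meta path and the exo para path lie too close to name a winner.

Exo and endo within the meta connection are worth a note as well: the barrier in electronic energy above the separated molecules at ωB97M-V/def2-TZVP//B3LYP-D3(BJ)/def2-SVP in the gas phase of the endo meta path lies 2.0 kcal/mol above that of the exo meta path. Over all four paths the calculation has a range of 3.7 kcal/mol between the lowest and the highest value of the barrier in electronic energy above the separated molecules at ωB97M-V/def2-TZVP//B3LYP-D3(BJ)/def2-SVP in the gas phase in the series.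

How even is the bond formation at each transition state? In rising order of the synchronicity at the transition state: the exo meta path, 0.82, and the exo para path, 0.85, about the same; the endo meta path, 0.95, and the endo para path, 0.96, about the same.

Now the products. In rising order of the reaction energy in electronic energy between the separate, relaxed molecules of the two sides at ωB97M-V/def2-TZVP//B3LYP-D3(BJ)/def2-SVP in the gas phase: the exo meta path, -32.4 kcal/mol, and the exo para path, -32.4 kcal/mol, and the endo meta path, -32.3 kcal/mol, and the endo para path, -32.3 kcal/mol, about the same.

One more set of barriers goes into these notes for later. The exo meta path has a barrier of 19.9 kcal/mol in electronic energy above the separated molecules at B3LYP-D3(BJ)/def2-SVP in the gas phase on the exo meta path. The exo para path comes to a barrier of 20.5 kcal/mol in electronic energy above the separated molecules at B3LYP-D3(BJ)/def2-SVP in the gas phase on the exo para path. The endo meta path shows a barrier of 21.5 kcal/mol in electronic energy above the separated molecules at B3LYP-D3(BJ)/def2-SVP in the gas phase on the endo meta path. The endo para path has a barrier of 22.9 kcal/mol in electronic energy above the separated molecules at B3LYP-D3(BJ)/def2-SVP in the gas phase on the endo para path.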